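The reaction as drawn is `C[Si](C)(C)[C:9]1=[CH:6]C[CH:3]=[CH:7]1.FC[CH:5]=[O:8]>>C[Si](C)(C)[C:9]1=[CH:7][C@H:3]2C[C@@H:6]1[O:8][C@H:5]2CF`. The trimethylsilyl group stands on C9, an inner carbon of the diene and a neighbour of the terminus C6. The other inner carbon, C7, bears no substituent, and a methylene carbon links the termini C3 and C6. In the second molecule the fluoromethyl group sits on the carbonyl carbon C5, which is bonded to O8. Two bonds form, C3-C5 and C6-O8. C5-O8, C3-C7 and C9-C6 each drop to a single bond, and C7-C9 rises to a double bond. At the endo transition state the reacting atoms form a ring of six atoms. As drawn, from left to right, this step is a hetero-Diels-Alder reaction of a diene with a heterodienophile.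

From these structures the forecaster reasoned that an aldehyde would be a sluggish partner because of its strong carbonyl pi bond. The fluoromethyl group on C5 should help the carbon-carbon bond form and bring the barrier below that of a plain alkyl aldehyde. The trimethylsilyl group on C9 should speed the approach slightly. The forecaster assumed that the ring would hold the diene ready and keep the penalties at the transition state small. For the reaction energy, the forecaster reasoned that two strong new single bonds would replace a carbonyl pi bond and a diene pi bond. The new bicyclic skeleton should cost some of that gain, and the forecaster judged the carbonyl exchange less favourable than the alkene case. It concluded that the step would be moderately exothermic, short of an all-carbon cycloaddition.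

The setting, unless another is named: electronic energy, ωB97M-V/def2-TZVP//B3LYP-D3(BJ)/def2-SVP, the gas phase, with a barrier measured from the separated molecules. The calculation finds a barrier of 15.1 kcal/mol above the separated molecules, in electronic energy at ωB97M-V/def2-TZVP//B3LYP-D3(BJ)/def2-SVP in the gas phase. The blind forecast of 22.0 kcal/mol for the barrier in electronic energy above the separated molecules at ωB97M-V/def2-TZVP//B3LYP-D3(BJ)/def2-SVP in the gas phase came out 6.9 kcal/mol too high.

The saddle point stays the same throughout what follows, and only the quantity quoted for it changes. The first refinement brings a barrier of 18.0 kcal/mol above the separated molecules, in electronic energy with zero-point energy at ωB97M-V/def2-TZVP//B3LYP-D3(BJ)/def2-SVP in the gas phase. Next comes a barrier of 16.9 kcal/mol above the separated molecules, in enthalpy at ωB97M-V/def2-TZVP//B3LYP-D3(BJ)/def2-SVP in the gas phase. The move to free energy brings a barrier of 31.3 kcal/mol above the separated molecules, in free energy (harmonic, 1 atm) at ωB97M-V/def2-TZVP//B3LYP-D3(BJ)/def2-SVP in the gas phase. The treatment of low modes after Grimme places each vibration's entropy between that of a harmonic oscillator and that of a free rotor, closer to the rotor the softer the vibration, and it leaves zero-point energy and enthalpy harmonic. That treatment yields a barrier of 31.8 kcal/mol above the separated molecules, in free energy (low modes after Grimme, 1 atm) at ωB97M-V/def2-TZVP//B3LYP-D3(BJ)/def2-SVP in the gas phase. The last choice is the standard state, where the calculation reaches a barrier of 29.4 kcal/mol above the separated molecules, in free energy (harmonic, 1 M) at ωB97M-V/def2-TZVP//B3LYP-D3(BJ)/def2-SVP in the gas phase. The low-mode treatment then gives a barrier of 29.9 kcal/mol above the separated molecules, in free energy (low modes after Grimme, 1 M) at ωB97M-V/def2-TZVP//B3LYP-D3(BJ)/def2-SVP in the gas phase.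

The step leads to the bicyclic product. The path closes with a -7.1 kcal/mol reaction energy between the minima at the two ends of the path, in electronic energy at B3LYP-D3(BJ)/def2-SVP in the gas phase. Its ends also carry a -11.6 kcal/mol reaction energy between the minima at the two ends of the path, in electronic energy at ωB97M-V/def2-TZVP//B3LYP-D3(BJ)/def2-SVP in the gas phase. The molecules themselves show a -16.8 kcal/mol reaction energy between the separate, relaxed molecules of the two sides, in electronic energy at ωB97M-V/def2-TZVP//B3LYP-D3(BJ)/def2-SVP in the gas phase. As for the energy of the whole step, the blind forecast of -14.0 kcal/mol for the reaction energy in electronic energy between the separate, relaxed molecules of the two sides at ωB97M-V/def2-TZVP//B3LYP-D3(BJ)/def2-SVP in the gas phase came out 2.8 kcal/mol too high.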